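`CC(=O)c1ccc([C:2]2=[CH:4][CH2:3][S:6](=O)(=O)[CH2:1]2)cc1`

An aryl ring with an acetyl group at its para position sits on C2, and two oxygens sit on S6, in the reaction as drawn: `CC(=O)c1ccc([C:2]2=[CH:4][CH2:3][S:6](=O)(=O)[CH2:1]2)cc1>>CC(=O)c1ccc([C:2]([CH:4]=[CH2:3])=[CH2:1])cc1.O=[S:6]=O`.

As drawn, from left to right, this step is a cheletropic loss of sulfur dioxide from a 3-sulfolene to a diene.

What is the starting molecule? The reactant `CC(=O)c1ccc([C:2]2=[CH:4][CH2:3][S:6](=O)(=O)[CH2:1]2)cc1` is a sulfone closed into a ring of five members: S6, C1, C2, C4 and C3, in that order around the ring. The benzene ring and the acetyl group are drawn the same on both sides of the arrow.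

What sits on each ring atom? C2 and C4 share the one carbon-carbon double bond of the ring. C2 bears the aryl ring and no hydrogen, and C4 bears one hydrogen. C1 and C3 are methylene carbons, with two hydrogens on each, and each stands between S6 and one end of that double bond.

Are the two sides of the sulfur atom alike? As drawn, they differ. C1 is bonded to C2, the carbon with the aryl ring. C3 is bonded to C4, the carbon with the hydrogen.

Which bonds break? Two bonds break, C3-S6 and C1-S6, and both of them are bonds from S6. No bond forms to any new partner, and no hydrogen changes its atom.

What becomes of the four ring carbons? They are linked in the order C1, C2, C4, C3 on both sides of the arrow. C3-C4 rises to a double bond. C2-C1 rises to a double bond. C4-C2 drops to a single bond.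

What is new in the products? The ring is gone. The diene `[CH2:3]=[CH:4][C:2](=[CH2:1])c1ccc(C(C)=O)cc1` has two new double bonds, each ending in a methylene carbon, and the aryl ring is still on C2. The other product is `O=[S:6]=O`, in which S6 is bonded to its two oxygens alone.

Counted from the reactant at its lowest located minimum; in this class one molecule passes through the saddle point; all at B3LYP-D3(BJ)/def2-SVP, geometries and harmonic frequencies too, as an ideal gas at 298.15 K and 1 atm. Added here are the changes in zero-point energy and thermal enthalpy and the entropy term, which is minus the temperature times the change in entropy. In electronic energy 20.1 kcal/mol, in free energy 17.6 kcal/mol: this reaction's correction comes to -2.5 kcal/mol. The entropy term alone comes to -0.8 kcal/mol: a single molecule keeps its translation and nearly all its rotation on the way to the saddle point. Four in five of 488 counted reactions of the class show a correction from -3.3 kcal/mol to -1.8 kcal/mol, median -2.6 kcal/mol; here it lies inside that range. A margin of 0.8 kcal/mol around the electronic barrier less 2.6 kcal/mol took in at least four in five of these reactions: keep it for a further reaction. Here: 17.5 kcal/mol with the median correction, 17.6 kcal/mol by the calculation: 0.1 kcal/mol apart, inside the margin. On the same geometries the more reliable ωB97M-V/def2-TZVP gives this step an electronic barrier of 33.6 kcal/mol.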